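Across `CC(F)(F)C(F)(F)C[OH:5].CN(C)c1cc[n+:6]([C:1](C)=O)cc1.CC(=O)[O-:8]>>CC(F)(F)C(F)(F)C[O:5][C:1](C)=O.CC(=O)[OH:8].CN(C)c1cc[n:6]cc1`, the bonds O5-C1 and H5-O8 form, and the bonds C1-N6 and O5-H5 break. As drawn, the step is an acyl transfer from an acyl pyridinium ion to an alcohol, with a carboxylate taking the proton.

What stands on the reacting atoms? C1 is a carbonyl carbon that bears a methyl group and is bonded to N6, the ring nitrogen with the formal positive charge. A dimethylamino group sits on the ring carbon opposite N6. In the substrate, O5 bears H5 and sits on a methylene carbon. Next to that methylene stands a carbon with two fluorines, and beyond it a second carbon with two fluorines and a methyl group. The acetate has its formal negative charge on O8.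

Where does H5 stand between O5 and O8 in the transition state? The calculation gives O5-H5 of length 1.01 Å at the reactant end of the path. Next come O5-H5 at 1.19 Å at the transition state and H5-O8 at 1.22 Å in the transition structure. GFN2-xTB provided the Wiberg bond orders. The two bonds to H5 carry an O5-H5 bond order of 0.42 in the transition state and an H5-O8 bond order of 0.41.

And what does the same structure show at C1, where one partner arrives and the other departs? On the nitrogen side, the optimised structures have C1-N6 of length 1.46 Å at the reactant end and C1-N6 at 1.52 Å at the saddle point. On the oxygen side, they have O5-C1 measuring 1.98 Å at the transition state and O5-C1 at 1.37 Å at the product end. The two bonds at C1 carry an O5-C1 bond order of 0.29 at the saddle and a C1-N6 bond order of 0.85.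

How high is the barrier for this step? Coordinates and energies stem from a neural network potential, OrbMol v2. The potential mimics ωB97M-V with def2-TZVPD. Every electronic energy holds a correction from a small network taught on similar steps at the potential's target DFT level. Gas-phase electronic energy is meant, measured from the reactant-side minimum; at the start of the path the molecules lie together as one complex. The step has a barrier that comes to 5.8 kcal/mol. One conformer and arrangement of the partners was followed, and a lower one is not ruled out.

What energy separates the reactant side from the product side? The calculation yields a -18.4 kcal/mol reaction energy, from the first minimum to the last, the products staying together as one complex. Electronic energies hold no zero-point energy, and a hydrogen moves in this step. The path ends with the pyridine off the carbon, and a shallow adduct in between cannot be ruled out at the reference level.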